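`Fc1c(F)c(F)c([C:5]#[N+:3][S-:9])c(F)c1F.C[C:7]#[C:6]Br`

A pentafluorophenyl ring sits on C5, a bromine atom on C6 and a methyl group on C7 in the reaction `Fc1c(F)c(F)c([C:5]#[N+:3][S-:9])c(F)c1F.C[C:7]#[C:6]Br>>C[c:7]1[s:9][n:3][c:5](-c2c(F)c(F)c(F)c(F)c2F)[c:6]1Br`. The step drawn here, read from left to right, is a 1,3-dipolar cycloaddition of a nitrile sulfide to an alkyne. The nitrile sulfide `Fc1c(F)c(F)c([C:5]#[N+:3][S-:9])c(F)c1F` is a chain of three atoms: C5 carries a triple bond to N3, and N3 carries a single bond to S9. As drawn, N3 bears a formal positive charge and S9 a formal negative charge, on neighbouring atoms. The aryl ring on C5 carries five fluorine atoms, one on every ring carbon apart from the carbon bonded to C5, so it has no ring hydrogen. The alkyne `C[C:7]#[C:6]Br` is a chain of three carbons: a methyl carbon, then C7, then C6, with a triple bond joining C7 and C6 and a bromine atom on C6. Its two alkyne carbons differ as drawn: one bears bromine, the other the methyl group. The chain of the nitrile sulfide has C5 and S9 as its two ends, and these are the atoms that meet the alkyne. Two bonds form. C5-C6 joins the carbon bearing the aryl ring to the carbon bearing bromine, and S9-C7 joins the sulfur to the carbon bearing the methyl group. N3 stays between C5 and S9 and gains no new partner. The drawn triple bonds C5-N3 and C6-C7 both remain as bonds of the new ring. The product `Cc1snc(-c2c(F)c(F)c(F)c(F)c2F)c1Br` holds a new five-membered ring, an isothiazole, and its formal charges are gone. Geometries from B3LYP-D3(BJ)/def2-SVP; on them electronic energies in the gas phase, barriers from the separated molecules. +2.0 kcal/mol: by so much this step's barrier moves from B3LYP-D3(BJ)/def2-SVP, 7.6 kcal/mol, to B3LYP-D3(BJ)/def2-TZVP, 9.6 kcal/mol. That move has a median of +2.4 kcal/mol in its class (298 steps computed alike) and runs from +1.8 kcal/mol to +3.4 kcal/mol in eight of ten: this step lies inside that span. Add the class's median to a barrier at B3LYP-D3(BJ)/def2-SVP: in eight of ten or more of these steps the sum lay within 1.0 kcal/mol of the barrier at B3LYP-D3(BJ)/def2-TZVP; on a next step of the class allow for as much. Tried on this step: 10.0 kcal/mol expected, 9.6 kcal/mol found at B3LYP-D3(BJ)/def2-TZVP: off by 0.4 kcal/mol, inside the allowance.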